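Let us start with what you can read off the drawing, `C[C@H]1N[C@H]1[C@@H:6]1[O:9][CH2:5]1`. You see two three-membered rings joined by a single bond. One is an aziridine that carries a methyl group. The other is an epoxide made of C6, O9 and the methylene carbon C5. C6 is the carbon that holds the aziridine ring, and it also bears the hydrogen H6. Now look at the product, `C[C@H]1N[C@H]1[C-:6]=[O+:9][CH3:5]`. The aziridine is untouched. The epoxide is gone.

Which bonds must change? C6-C5 breaks, which opens the epoxide. C6-H6 breaks, and C5-H6 forms, so the methylene carbon becomes a methyl group on O9. C6 is drawn with a negative formal charge and O9 with a positive one. The three reacting atoms C6, H6 and C5 form a ring of three atoms at the transition state.

What would you expect with no computer at hand? A forecaster who saw only the structures reasoned that a fully bonded closed-shell molecule was giving way to a carbene, so the step should cost a great deal of energy. The forecaster judged that the aziridine nitrogen could offer little help to C6. It therefore expected a barrier close to the cost of the whole step, and it expected a late transition state that would look like the product. On the sequence, the forecaster thought of the step as a carbene insertion run backwards. It reasoned that the ring bond C6-C5 should loosen before H6 settles on C5. The forecaster concluded that ring cleavage and hydrogen shift would occupy separate portions of the path, which it expected to run in two stages through a single transition state.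

Now walk along the path. Two conventions are needed for that. For the energies, what follows is electronic energy at B3LYP-D3(BJ)/def2-SVP in the gas phase wherever nothing else is named, with each barrier counted from the minimum at the reactant end of the path. For the bonds, charges are IAO charges and bond orders are Wiberg bond orders in the IAO basis.

Where do the three atoms stand near the start of the stretch? Watch how far H6 still is from C5 and how long the ring bond is. The calculation gives this picture of the molecule: 6% into the stretch of the path in which the bonds change, the electronic energy at B3LYP-D3(BJ)/def2-SVP in the gas phase stands at 45.7 kcal/mol above the minimum at the reactant end of the path; C5-H6 is 1.88 Å long (bond order 0.02), C6-H6 is 1.11 Å long (0.89), C6-C5 is 1.76 Å long (0.86).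

Next, look for the place where H6 sits between its two carbons, and check the ring bond there as well. According to the calculation, 52% into that stretch the energy stands at 75.5 kcal/mol; C5-H6 is 1.20 Å long (bond order 0.63), C6-H6 is 1.50 Å long (0.27), C6-C5 is 1.88 Å long (0.38).

Where does the top of the path lie? The calculation says that the transition state lies at 45% of the stretch of the path in which the bonds change. On that question of position, the blind forecast that the transition state would be late does not hold: judged by how far the bond changes have come, the transition state is central.

Do the bonds change one after the other? For the two bonds to hydrogen, C6-H6 and C5-H6 are about equally far along at the transition state. On the sequence of ring opening and hydrogen arrival, the blind forecast that C6-C5 would change before C5-H6 along the path stays open: the calculation does not settle it. On the shape of the path, the forecast that the path would run in two stages does not hold: the path runs in one stage.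

How high is the climb? The calculation gives a barrier of 76.1 kcal/mol in electronic energy above the minimum at the reactant end of the path at B3LYP-D3(BJ)/def2-SVP in the gas phase. Beside it stands a barrier of 75.0 kcal/mol in electronic energy above the minimum at the reactant end of the path at ωB97M-V/def2-TZVP//B3LYP-D3(BJ)/def2-SVP in the gas phase. As for the height, the blind forecast of 58.0 kcal/mol for the barrier in electronic energy above the minimum at the reactant end of the path at B3LYP-D3(BJ)/def2-SVP in the gas phase came out 18.1 kcal/mol too low.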